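On seeing `CC[B:6](CC)[C@@H:8]1[CH:2]=[CH:4][C:7](OC)=[CH:3]1>>CC[B:6](CC)[C@H:2]1[CH:8]=[CH:3][C:7](OC)=[CH:4]1`, the forecaster thought of a diethylboryl group stepping from one ring carbon to the next. As drawn, from left to right, this step is a [1,5]-sigmatropic shift of a boryl group around a cyclopentadiene ring. The two sides of this step are mirror images of one molecule, which a drawing without stereo marks does not show: the step is degenerate.

Start with what the drawing itself gives. The reactant has a five-membered carbon ring. Boron B6 carries two ethyl groups and sits on C8, the one ring carbon with no double bond. C8 also carries a hydrogen, and its ring neighbours are C2 and C3. C2 is double bonded to C4, C4 is joined to C7 by a single bond, and C7 is double bonded to C3. C7 carries the methoxy group and no hydrogen. In the product, C2 is the saturated carbon and holds the boron, while the methoxy group stays on C7. So B6-C8 breaks and B6-C2 forms. C2-C4 drops to a single bond, and so does C7-C3. C8-C3 rises to a double bond, and so does C4-C7.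

The forecaster reasoned that reactant and product were mirror images of one another. It reasoned that the saddle point should then lie exactly midway between the two ends. The forecaster pictured the boron bridging C2 and C8 evenly. Both partial bonds would be equal by symmetry, and both would be stretched past an ordinary boron-carbon single bond. The forecaster argued that the vacant orbital on boron would ease the move. It reasoned that the breaking bond would pass into a three-centre contact, and that some bonding would stay in place all the way across. The forecaster thought that the two ethyl groups would slightly raise the barrier compared with a bare boryl group. It reasoned that the oxygen lone pair would conjugate with the diene equally at both ends, and that the methoxy group would do little to the barrier. From these thoughts the forecaster inferred a figure for the barrier and a figure for each of the two partial bonds.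

Now the optimised structures. The reactant has B6-C8 at 1.60 Å at the reactant end of the path, and the product has B6-C2 at 1.62 Å at the product end of the path. The saddle point between them shows B6-C8 at 1.83 Å at the transition state. The forecast of 1.88 Å for B6-C8 is 0.05 Å longer than the calculated value and counts as a hit. The partner bond comes in with B6-C2 at 1.76 Å. The forecast of 1.88 Å for B6-C2 is 0.12 Å longer than the calculated value and counts as a hit. B6-C2 at the transition state, 1.76 Å, is shorter than B6-C8, 1.83 Å.

The next question needs a yardstick: by bond order is meant the Wiberg bond order in the IAO basis, by charge the IAO charge, at B3LYP-D3(BJ)/def2-SVP. The two boron-carbon bonds show a bond order of 0.58 for B6-C2 at the transition state and a bond order of 0.49 for B6-C8. Around the ring stand a bond order of 1.30 for C8-C3 and a bond order of 1.40 for C4-C7. Next to these come a bond order of 1.25 for C2-C4 and a bond order of 1.36 for C7-C3.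

The charges come in pairs, one atom at a time. Boron shows a charge of 0.33 e on B6 at the reactant end of the path and a charge of 0.27 e on B6 at the transition state. The carbon that starts with the boron shows a charge of -0.23 e on C8 at the reactant end of the path and a charge of -0.18 e on C8 at the transition state. The carbon that receives it shows a charge of -0.14 e on C2 at the reactant end of the path and a charge of -0.19 e on C2 at the transition state.

Now for progress along the path. B6-C2 has made 63% of its change in bond order. B6-C8 has made 49% of its change in bond order. The two forming and breaking bonds have made 56% of their change in bond order on average. The calculation also gives a synchronicity of 0.87 at the transition state. The blind forecast that the transition state would be central holds: this is a central transition state.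

That leaves the height of the climb. Unless something else is named, an energy here is an electronic energy at ωB97M-V/def2-TZVP on geometries from B3LYP-D3(BJ)/def2-SVP in the gas phase and a barrier is counted from the minimum at the reactant end of the path. The step as a whole comes with a 2.2 kcal/mol reaction energy at ωB97M-V/def2-TZVP//B3LYP-D3(BJ)/def2-SVP in the gas phase, in electronic energy, between the minima at the two ends of the path. The surroundings come next. The barrier, counted from the reactant at its lowest located minimum, moves by 0.1 kcal/mol on the way from the gas phase into the SMD (solvation model based on density) continuum model of toluene, at B3LYP-D3(BJ)/def2-SVP, in electronic energy: the two values count as about the same. The barrier, counted from the reactant at its lowest located minimum, moves by 0.2 kcal/mol on the way from the gas phase into the SMD (solvation model based on density) continuum model of acetonitrile, at B3LYP-D3(BJ)/def2-SVP, in electronic energy: the two values count as about the same. The last question is the height itself, across several methods. One set of structures, the saddle point and the minima on both sides as optimised at B3LYP-D3(BJ)/def2-SVP, gives a barrier in electronic energy above the minimum at the reactant end of the path in the gas phase of 6.7 kcal/mol at B3LYP-D3(BJ)/def2-SVP, 7.6 kcal/mol at B3LYP/6-31G(d), 5.4 kcal/mol at M06-2X/6-31G(d), 5.0 kcal/mol at PBE0-D3(BJ)/def2-TZVP and 6.9 kcal/mol at ωB97M-V/def2-TZVP. The blind forecast of 12.0 kcal/mol for the barrier in electronic energy above the minimum at the reactant end of the path at ωB97M-V/def2-TZVP//B3LYP-D3(BJ)/def2-SVP in the gas phase lies 5.1 kcal/mol over the calculated value.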